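Let us start at the board with what sits on the reacting atoms. On the left we draw `CC[C:4]#[N+:8][N-:9]C`: an ethyl group on C4, then N8 in the middle, then N9 carrying a methyl group, with a formal plus on N8 and a formal minus on N9. Its partner here is `c1ccc([C:7]#[CH:2])nc1`, a triple bond between C7 and C2, where C2 carries a hydrogen and C7 carries the 2-pyridyl group. Written as a whole, the step is `CC[C:4]#[N+:8][N-:9]C.c1ccc([C:7]#[CH:2])nc1>>CC[c:4]1[n:8][n:9](C)[c:7](-c2ccccn2)[cH:2]1`.

Two bonds form, C4-C2 and N9-C7. The drawing also shows C4-N8 and C2-C7 as triple bonds on the left and as ring bonds on the right. The product as drawn holds a five-membered ring with two neighbouring nitrogens, N8 and N9. In that ring the ethyl group stays on C4, the methyl group stays on N9, the group from the alkyne stays on C7, and C2 keeps its hydrogen.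

All of that is shared by the four members, and the left-hand molecule is the same in each of them. What varies is the group on C7, the carbon that N9 has to reach. In `C#Cc1ccc(F)cc1` that carbon carries the 4-fluorophenyl group, in `C#C[Si](C)(C)C` the trimethylsilyl group, and in `C#CB(OC)OC` the dimethoxyboryl group.

We can sort the four by the atom bonded directly to C7. Two members put a ring carbon there: the 2-pyridyl member and the 4-fluorophenyl member. Both rings are six-membered. The 2-pyridyl ring has its nitrogen right beside the attachment carbon, and the 4-fluorophenyl ring has its fluorine at the far position, opposite the attachment carbon. One member puts silicon there, with three methyl groups on it. One member puts boron there, with two methoxy groups on it.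

What would we say with no computer at hand? From the structures one would expect the group on C7 to fix the order of the four barriers. The forecaster reasoned that this dipole would be electron-rich and that it should react fastest with a triple bond whose empty orbital lay low. The forecaster argued that the empty orbital on boron should pull density out of the triple bond, and that the dimethoxyboryl member would have the lowest barrier. The forecaster judged that the 2-pyridyl member would come next, because its ring nitrogen should make it a better acceptor than a plain aryl ring. The 4-fluorophenyl member was expected to sit a little above that, because a fluorine at the far position should act only weakly. The forecaster reasoned that the trimethylsilyl member would have the highest barrier, because it should offer little conjugation and its three methyl groups would get in the way of N9 at C7.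

For the energies we need one convention on the board: unless the sentence names something else, read every energy as electronic energy at ωB97M-V/def2-TZVP on geometries from B3LYP-D3(BJ)/def2-SVP in the gas phase and every barrier as measured from the separated molecules.

The blind forecast that the barriers would rise in the order the dimethoxyboryl member, the 2-pyridyl member, the 4-fluorophenyl member and the trimethylsilyl member holds as far as the calculation tells them apart: in rising order of the barrier in electronic energy above the separated molecules at ωB97M-V/def2-TZVP//B3LYP-D3(BJ)/def2-SVP in the gas phase: the dimethoxyboryl member, 0.7 kcal/mol; the 2-pyridyl member, 5.0 kcal/mol, and the trimethylsilyl member, 5.6 kcal/mol, and the 4-fluorophenyl member, 5.9 kcal/mol, about the same.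

Across the series the calculation gives a range of 5.2 kcal/mol between the lowest and the highest value of the barrier in electronic energy above the separated molecules at ωB97M-V/def2-TZVP//B3LYP-D3(BJ)/def2-SVP in the gas phase in the series.

A second set of barriers goes up beside these. For the 2-pyridyl ring we write a 0.7 kcal/mol barrier in electronic energy above the separated molecules at B3LYP-D3(BJ)/def2-SVP in the gas phase for the 2-pyridyl member. Beside it goes a 2.2 kcal/mol barrier in electronic energy above the separated molecules at B3LYP-D3(BJ)/def2-SVP in the gas phase for the 4-fluorophenyl member. With silicon on C7 the entry is a 0.8 kcal/mol barrier in electronic energy above the separated molecules at B3LYP-D3(BJ)/def2-SVP in the gas phase for the trimethylsilyl member. With boron on C7 the entry is a -3.5 kcal/mol barrier in electronic energy above the separated molecules at B3LYP-D3(BJ)/def2-SVP in the gas phase for the dimethoxyboryl member. This second set spans a range of 5.7 kcal/mol between the lowest and the highest value of the barrier in electronic energy above the separated molecules at B3LYP-D3(BJ)/def2-SVP in the gas phase in the series.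

Which other quantity shall we set next to the barriers? We take the reaction energy.

In rising order of the reaction energy in electronic energy between the separate, relaxed molecules of the two sides at ωB97M-V/def2-TZVP//B3LYP-D3(BJ)/def2-SVP in the gas phase: the 2-pyridyl member, -115.8 kcal/mol; the 4-fluorophenyl member, -112.5 kcal/mol; the dimethoxyboryl member, -109.6 kcal/mol; the trimethylsilyl member, -106.7 kcal/mol.

Now we turn to the distances at the saddle point, one forming bond at a time.

In rising order of the length of C4-C2 at the transition state: the trimethylsilyl member, 2.21 Å; the dimethoxyboryl member, 2.26 Å, and the 2-pyridyl member, 2.29 Å, about the same; the 4-fluorophenyl member, 2.33 Å.

Then comes the other forming bond. The optimised structures have N9-C7 at 2.61 Å at the transition state of the 2-pyridyl member and N9-C7 at 2.54 Å at the transition state of the 4-fluorophenyl member. Beside those we write N9-C7 at 2.70 Å at the transition state of the trimethylsilyl member and N9-C7 at 2.64 Å at the transition state of the dimethoxyboryl member.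

How far have the new bonds come at that point? Here we need a second convention: the bond orders are of Wiberg's kind, in the IAO basis, at B3LYP-D3(BJ)/def2-SVP. With that agreed, the transition state is early in all four members.

The two forming bonds have made 13% of their change in bond order on average at the transition state of the 2-pyridyl member, and the two forming bonds have made 14% of their change in bond order on average at the transition state of the 4-fluorophenyl member. Turning to silicon and boron, the two forming bonds have made 15% of their change in bond order on average at the transition state of the trimethylsilyl member, and the two forming bonds have made 12% of their change in bond order on average at the transition state of the dimethoxyboryl member.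

How evenly do the two bonds change? In rising order of the synchronicity at the transition state: the dimethoxyboryl member, 0.68; the 2-pyridyl member, 0.75, and the trimethylsilyl member, 0.76, about the same; the 4-fluorophenyl member, 0.84.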